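What could the forecaster see? Two drawn molecules, the product, and the bonds that change. Nothing of the calculation, no energy and no length.

I look at the same drawings. The reaction is `O[CH:5]=[CH2:8].[OH:2][CH:6]=[CH2:9]>>O[CH:5]([CH3:8])[CH2:9][CH:6]=[O:2]`. Both reactants are one and the same enol. To keep them apart, partner A is `C=CO`, which bears H2, O2, C6 and C9, and partner B is `C=CO`, which bears C5 and C8. The product is `CC(O)CC=O`.

I go through the bonds. O2-H2 breaks. C8-H2 forms. C5-C9 forms. In the drawings C6-O2 rises to a double bond. C9-C6 drops to a single bond. C5-C8 drops to a single bond. The reacting atoms form a ring of six atoms at the transition state. I count them: H2, O2, C6, C9, C5, C8. Good.

Now the forecast. The forecaster pictured a single cyclic hydrogen transfer without any discrete ion. It reasoned that the hydroxyl group on C5 would push electron density toward C8. C8 should then be the place where H2 lands. The forecaster argued that positive charge would build on C5 as H2 comes near. C5 was thought to become the end that C9 attacks. The forecaster reasoned that the stretching of O2-H2 would strengthen the push from O2 toward C9. The hydrogen transfer was expected to run somewhat ahead of the carbon-carbon bond formation. C8-H2 should therefore already be shortened at the saddle point, while C5-C9 was expected to remain long. On the barrier, the forecaster reasoned that a strong bond from oxygen to hydrogen would have to break. It thought that a fairly rigid six-atom arrangement would also cost energy. The forecaster judged that the small size of both partners and the carbonyl gained in the product would help. With the hydrogen expected roughly midway and the carbon-carbon bond expected to be only partly made, the forecaster guessed a central transition state.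

Now the calculation. I start with the geometry. I take the hydrogen, on its carbon side. The optimised saddle point has C8-H2 at 1.32 Å at the transition state. On this length, the forecast of 1.45 Å for C8-H2 is 0.13 Å longer than the calculated value and counts as a hit. For reference, the finished bond shows C8-H2 at 1.10 Å at the product end of the path.

On its oxygen side the hydrogen has O2-H2 at 1.28 Å at the transition state. The enol starts with O2-H2 at 0.97 Å at the reactant end of the path.

Next the carbon-carbon contact. The same structure has C5-C9 at 2.46 Å at the transition state. The forecast of 2.20 Å for C5-C9 is 0.26 Å shorter than the calculated value. The path ends with C5-C9 at 1.54 Å at the product end of the path.

What moves at the saddle point? The structure has a single imaginary frequency of 1222i cm-1. Within that mode, O2-H2 makes up 51% of the stretching of the three forming and breaking bonds in the imaginary mode, and C8-H2 makes up 48% of the stretching of the three forming and breaking bonds in the imaginary mode. Further, C5-C9 makes up 1% of the stretching of the three forming and breaking bonds in the imaginary mode.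

How far along is each bond? A convention is needed: bond orders are Wiberg bond orders in the IAO basis and charges are IAO charges, at B3LYP-D3(BJ)/def2-SVP. For the hydrogen, O2-H2 stands at 54% of its change in bond order at the transition state, and C8-H2 stands at 51% of its change in bond order. For the carbon pair, C5-C9 stands at 26% of its change in bond order. I note that on average the three forming and breaking bonds stand at 44% of their change in bond order. As to the place of the saddle point on the path, the blind forecast that the transition state would be central holds: this is a central transition state.

Now the energy. The convention again: the level is ωB97M-V/def2-TZVP//B3LYP-D3(BJ)/def2-SVP in the gas phase and the energies are given in electronic energy, unless something else is named; a barrier is counted from the separated molecules. I look at the cost of bending each molecule. In the calculation, the 42.5 kcal/mol of electronic energy to distort partner A, the 12.4 kcal/mol of electronic energy to distort partner B and the electronic interaction energy of -37.8 kcal/mol between them add up to the barrier of 17.1 kcal/mol in electronic energy above the separated molecules at B3LYP-D3(BJ)/def2-SVP in the gas phase.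

That number belongs to the geometry level. I move to the other functionals. One single-point energy yields a 25.1 kcal/mol barrier in electronic energy above the separated molecules at M06-2X/def2-TZVP//B3LYP-D3(BJ)/def2-SVP in the gas phase. The other single-point energy yields a 24.8 kcal/mol barrier in electronic energy above the separated molecules at ωB97M-V/def2-TZVP//B3LYP-D3(BJ)/def2-SVP in the gas phase. Against that height, the blind forecast of 30.0 kcal/mol for the barrier in electronic energy above the separated molecules at ωB97M-V/def2-TZVP//B3LYP-D3(BJ)/def2-SVP in the gas phase lies 5.2 kcal/mol over the calculated value.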